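Pair to keep straight, methyl member then acetoxy member: `CC(=O)/[CH:5]=[N+:8](\C)[CH2-:3].C[CH:7]=[CH2:2]>>CC(=O)[C@@H:5]1[N:8](C)[CH2:3][CH2:2][C@H:7]1C` and `CC(=O)/[CH:5]=[N+:8](\C)[CH2-:3].CC(=O)O[CH:7]=[CH2:2]>>CC(=O)O[C@@H:7]1[C@@H:5](C(C)=O)[N:8](C)[CH2:3][CH2:2]1`.

One class holds both reactions shown: taken from left to right as drawn, either one is a 1,3-dipolar cycloaddition of an azomethine ylide to an alkene.

One change separates the two structures: the methyl group on C7 in the methyl member is an acetoxy group in the acetoxy member, bound to C7 through its ester oxygen. Left-hand side, both members: the same azomethine ylide, with a methylene end at C3 carrying the formal negative charge, N8 carrying the formal positive charge and a methyl group, and C5 carrying an acetyl group and a double bond to N8. Beside it stands the alkene, propene in the methyl member and vinyl acetate in the acetoxy member, its double bond between C7 and C2. Right-hand side: one neutral molecule, a five-membered ring of N8, C3, C2, C7 and C5. Two new bonds are there, C5-C7 and C3-C2. No link between two atoms is gone altogether: C7-C2 drops to a single bond, the link between N8 and C5 is a single bond on the right-hand side, and the formal charges are gone. The changed group sits directly on an atom whose bonds change. On the left-hand side C7 is an alkene carbon; on the right-hand side it is a ring carbon bonded to C5 and C2, with the group on it.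

Reactants and products keep the structures optimised at B3LYP-D3(BJ)/def2-SVP, at whichever level their energy is computed; lower means further towards the negative; at 1.0 kcal/mol or less apart, two reaction energies are too close to call; right-hand side less left-hand side, taken between the separate, relaxed molecules of the two sides: that is either member's reaction energy; the reaction energies compared are electronic ones, for the gas phase. The reaction energies at B3LYP/def2-SVP are -46.0 kcal/mol (the methyl member) and -46.2 kcal/mol (the acetoxy member); neither is named as the lower, since 0.2 kcal/mol is too close to call. Taken at B3LYP-D3(BJ)/def2-SVP, the reaction energy is -53.7 kcal/mol in the methyl member's case and -54.8 kcal/mol in the acetoxy member's; the two differ by 1.1 kcal/mol, with the acetoxy member the lower. The difference, the acetoxy member's reaction energy less the methyl member's, is what a formal exchange would cost or give: the acetoxy member's reaction forwards together with the methyl member's backwards. The shifts from B3LYP/def2-SVP to B3LYP-D3(BJ)/def2-SVP are -7.7 kcal/mol (the methyl member) and -8.6 kcal/mol (the acetoxy member); the difference was -0.2 kcal/mol and becomes -1.1 kcal/mol: a change of 0.9 kcal/mol. Within the class (603 counted pairs from 487 reactions), signs aside, the median is 7.7 kcal/mol for a reaction energy's shift and 0.8 kcal/mol for a difference's change, and 1.4 kcal/mol bounds the change in eight pairs out of ten; ranking is possible at B3LYP/def2-SVP for 487 pairs: at B3LYP-D3(BJ)/def2-SVP the ranking comes out the same in 442, opposite in 2, too close to call in 43; this pair is one of the pairs counted for the class. If a pair is a new one of this class, take the difference as it stands at B3LYP/def2-SVP and use that value at B3LYP-D3(BJ)/def2-SVP: eight pairs out of ten stay within 1.4 kcal/mol; of the 487 ranked pairs the ranking survives in 442; for a single reaction energy the median shift is 7.7 kcal/mol: at least twice a difference's 0.8 kcal/mol; the 1.4 kcal/mol reflects how the differences scatter, not how accurate either level is. Held against that rule, this pair's difference changes by 0.9 kcal/mol, within the rule's 1.4 kcal/mol; and a ranking is possible at B3LYP-D3(BJ)/def2-SVP (the acetoxy member lower) but not at B3LYP/def2-SVP.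

How often such an estimate holds was counted on some computed cases of the class; for further cases it may hold less often.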